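The bonds to be made and broken all lie in the ring of `CO[C:2]1=[N:3][C@H:5](c2ccccc2Cl)[CH2:4]1>>CO[C:2](/[N:3]=[CH:5]\c1ccccc1Cl)=[CH2:4]`: C4-C5, C4-C2, N3-C5 and C2-N3. As drawn, from left to right, this step is a four-electron ring opening of a 1-azetine.

Reactant first, for my own later reference. `CO[C:2]1=[N:3][C@H:5](c2ccccc2Cl)[CH2:4]1` is a four-membered ring, read round as C2, N3, C5, C4. C2 and N3 share the one double bond of the ring. C2 bears the methoxy group outside the ring, so its three neighbours are N3, C4 and the methoxy oxygen, and it has no hydrogen. N3 has its two ring neighbours and nothing else. C4 is the ring methylene, with two hydrogens, bonded to C2 and to C5. C5 is the stereocentre: it bears one hydrogen and an aryl ring, a phenyl group with a chlorine on the ortho carbon. The chlorine stands on the aryl ring, away from the four ring atoms.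

Now the changes. C4-C5 breaks, and that opens the ring. C4-C2 rises to a double bond. N3-C5 rises to a double bond. C2-N3 drops to a single bond. No new connection between atoms appears anywhere: the four labelled atoms stay linked as a chain, with C4 and C5 at its two ends.

The product is `[CH2:4]=[C:2](/[N:3]=[CH:5]\c1ccccc1Cl)OC`, an open chain with two double bonds joined through C2-N3. C4 is now a terminal methylene, C2 bears the methoxy group on an alkene carbon, and C5 is an imine carbon with its hydrogen and aryl ring, drawn with the aryl ring and C2 on the same side of N3-C5.

Both barriers are electronic energies in the gas phase, counted from the reactant at its lowest located minimum, on geometries from B3LYP-D3(BJ)/def2-SVP. At B3LYP-D3(BJ)/def2-SVP this step's barrier is 37.9 kcal/mol, at B3LYP-D3(BJ)/def2-TZVP 36.6 kcal/mol: a move by -1.3 kcal/mol. The class's own record, 328 steps computed alike: a median move of -1.3 kcal/mol, eight of ten from -1.7 kcal/mol to -0.7 kcal/mol: this step lies inside that span. The barrier at B3LYP-D3(BJ)/def2-SVP with the class's median added came within 0.6 kcal/mol of the barrier at B3LYP-D3(BJ)/def2-TZVP in eight of ten or more of these steps: allow for as much on a next step of the class. For this step too the sum came within the allowance: 36.6 kcal/mol, 0.0 kcal/mol from its barrier at B3LYP-D3(BJ)/def2-TZVP.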